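`CC(=O)[C:4]#[N+:6][N-:5]C.CN(C)C(=O)[C:9]#[CH:1]`

Which bonds have to be made and broken between C4, C9, N5 and C1 in `CC(=O)[C:4]#[N+:6][N-:5]C.CN(C)C(=O)[C:9]#[CH:1]>>CC(=O)[c:4]1[n:6][n:5](C)[cH:1][c:9]1C(=O)N(C)C`?

The step drawn here, read from left to right, is a 1,3-dipolar cycloaddition of a nitrile imine to an alkyne.

Two bonds are new on the product side: C4-C9 and N5-C1. No bond between labelled atoms is gone outright. C4-N6 is drawn triple in the reactant and double in the product, and C9-C1 is likewise drawn triple in the reactant and double in the product.

What is the nitrile imine? It is an open chain in which C4 is joined to N6, and N6 to N5. N6 carries the formal positive charge and N5 the formal negative charge. An acetyl group stands on C4 and a methyl group on N5.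

What is its partner? It is a terminal alkyne. C1 carries a hydrogen, and C9 carries a dimethylamide group through its carbonyl carbon.

What is the product? It is a neutral pyrazole, a ring of five atoms that runs C4, N6, N5, C1, C9, with no formal charges. The acetyl and dimethylamide groups stand on neighbouring ring atoms, and N5 neighbours C1, the one ring carbon with a hydrogen.

A reaction energy is the difference between the separate, relaxed molecules of the two sides; electronic energies in the gas phase are used throughout; the geometries come from B3LYP-D3(BJ)/def2-SVP and stay the same at both levels. From B3LYP-D3(BJ)/def2-SVP to B3LYP-D3(BJ)/def2-TZVP this step's reaction energy goes from -115.4 kcal/mol to -106.0 kcal/mol; the shift is +9.4 kcal/mol. Among the 384 steps counted for this class, the shift has its median at +8.7 kcal/mol; +7.9 kcal/mol to +10.2 kcal/mol holds eight of ten; among those counted, this step lies inside that span. Given a further step of the class, the class's rule gives its reaction energy at B3LYP-D3(BJ)/def2-TZVP as the one at B3LYP-D3(BJ)/def2-SVP plus 8.7 kcal/mol, give or take 1.5 kcal/mol, that span's farthest reach from its median; such a margin covers the move from one level to the other and says nothing of the error left at the second. On this step: -115.4 kcal/mol plus 8.7 kcal/mol gives -106.7 kcal/mol; the calculation at B3LYP-D3(BJ)/def2-TZVP has -106.0 kcal/mol; 0.7 kcal/mol apart, inside the margin.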